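`C[C:5]1(C)[C:2](=O)[O:8][C@@H:3]1C1OCCO1`

C5-C2, C3-O8, C5-C3 and O8-C2 are the four bonds at stake in `C[C:5]1(C)[C:2](=O)[O:8][C@@H:3]1C1OCCO1>>C[C:5](C)=[CH:3]C1OCCO1.O=[C:2]=[O:8]`.

What stands on each side? On the left is one molecule, `CC1(C)C(=O)O[C@@H]1C1OCCO1`, a lactone built on a four-membered ring. On the right are two molecules, the alkene `CC(C)=CC1OCCO1` and carbon dioxide, `O=C=O`.

The step drawn here, read from left to right, is a loss of carbon dioxide from a beta-lactone ([2+2] cycloreversion to an alkene).

Which atoms make up the ring of the lactone? Going round it, C5 is bonded to C2, C2 to O8, O8 to C3, and C3 back to C5. C2 is the carbonyl carbon and carries a doubly bonded oxygen outside the ring. O8 is the ring oxygen, singly bonded to C2 and to C3.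

What do the reacting atoms bear? C5 carries two methyl groups and no hydrogen. C3 carries one hydrogen and a dioxolane ring, attached through the carbon that stands between the two oxygens of that ring. The dioxolane is a five-membered ring with two oxygens and three carbons. C3 is the one stereocentre of the reactant as drawn. C2 bears nothing beyond its carbonyl oxygen, and O8 bears nothing beyond its two ring neighbours.

Which bonds break? C5-C2 breaks, and C3-O8 breaks. These two bonds share no atom, so the lactone ring comes apart into two fragments, one holding C5 and C3, the other holding C2 and O8.

What becomes of the two remaining bonds? C5-C3 rises to a double bond, and O8-C2 rises to a double bond. No bond forms between atoms that stood apart in the reactant.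

What does each fragment carry away? The C5 and C3 fragment keeps both methyl groups on C5, and the hydrogen and the dioxolane ring on C3. None of the bonds of the dioxolane stands among the four at stake, and that ring passes into the alkene as drawn. The two methyl groups on C5 are identical, so the new double bond has no cis and trans forms, and the alkene has no stereocentre. The C2 and O8 fragment takes the carbonyl oxygen along and leaves as carbon dioxide, with C2 doubly bonded to both of its oxygens.

How far a bond has come means the share that it has made of its change in Wiberg bond order between the path's two ends; energies are electronic, at B3LYP-D3(BJ)/def2-SVP, in the gas phase, counted from the minimum at the reactant end of the path. 38.9 kcal/mol up to the saddle point, -14.5 kcal/mol from end to end of the path. The saddle point in numbers: C5-C2 1.80 Å (bond order 0.52) and C3-O8 2.14 Å (bond order 0.20). There the two breaking bonds have come 60% of their way on the mean; in its class, 142 steps computed alike, the median is 59% and eight of ten lie between 57% and 60%: this step lies at the upper edge of that span, within a point of its end. Halved at the median of their reaction energies, -14.7 kcal/mol, these steps show a median of 59% at the saddle points of the more downhill half and of 59% in the other half: within a point of each other: in this class the two halves do not part; this step is of the less downhill half. Three classes computed alike, in the order of their median reaction energies, each with that median and with the median of how far the bonds have come at its saddle points: 65 steps of the kind a loss of carbon dioxide from a dioxazolone to an isocyanate (the Lossen type): -46.0 kcal/mol, 45%; this step's own class, 142 steps: -14.7 kcal/mol, 59%; 128 steps of the kind a loss of dihydrogen from a five-membered ring (a 1,4-elimination across the ring): +10.1 kcal/mol, 47%. Over the steps of this step's class the bond in C5-C2's place is the further along at the saddle point in 0 of every 100, the one in C3-O8's place in 98; in 2 the two are level or no call can be made; in this step C3-O8 is the further along. On a next step of this step's class allow for 2 points to either side of the class's median: eight of ten or more of its steps lie within that.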